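Study note, one saddle point at three levels: `N#CC[N:4]=[N+:2]=[N-:5].Clc1ccc([C:6]#[CH:7])cc1>>N#CC[n:4]1[n:2][n:5][cH:7][c:6]1-c1ccc(Cl)cc1`.

Bonds to make: N4-C6 and N5-C7. Neither exists in the drawn reactants. `N#CC[N:4]=[N+:2]=[N-:5]` has the chain N4, N2, N5, with a formal positive charge on N2 and a formal negative charge on N5, and N4 carries the methylene that bears the cyano group. `[CH:7]#[C:6]c1ccc(Cl)cc1` has C6-C7 drawn as a triple bond, with C6 on the chlorophenyl ring and C7 as the terminal carbon with its hydrogen. No atom leaves either molecule, and no bond is drawn as breaking outright. N4-N2, N2-N5 and C6-C7 all end up as bonds of the product ring. That ring has five atoms: N4, N2, N5, C7, C6, with the cyanomethyl group on N4 and the chlorophenyl ring on C6.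

The step drawn here, read from left to right, is a 1,3-dipolar cycloaddition of an azide to an alkyne.

At the saddle point the reacting atoms form a ring of five atoms. That saddle point and the minima on both sides were optimised at B3LYP-D3(BJ)/def2-SVP, and every other level below is a single point on those geometries. Open questions for later me: how high is the barrier at the geometry's own level? What do the single-point levels give on the same structures? How far from the reference does each stand, and in which direction?

For the energies: here the level is B3LYP-D3(BJ)/def2-SVP in the gas phase, energies are told in electronic energy and a barrier is measured from the separated molecules, save where something else is named.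

Starting from the reference, the calculation has a barrier of 11.7 kcal/mol at B3LYP-D3(BJ)/def2-SVP in the gas phase, in electronic energy, above the separated molecules. A single point with a different basis set gives a barrier of 10.1 kcal/mol at B3LYP-D3(BJ)/6-31G(d)//B3LYP-D3(BJ)/def2-SVP in the gas phase, in electronic energy, above the separated molecules. A single point with another functional and another basis set gives a barrier of 19.6 kcal/mol at ωB97X-D/def2-TZVP//B3LYP-D3(BJ)/def2-SVP in the gas phase, in electronic energy, above the separated molecules.

Now the whole step, from the two reactants to the product ring. The reference comes with a reaction energy of -73.6 kcal/mol at B3LYP-D3(BJ)/def2-SVP in the gas phase, in electronic energy, between the separate, relaxed molecules of the two sides. The basis-set single point carries a reaction energy of -75.0 kcal/mol at B3LYP-D3(BJ)/6-31G(d)//B3LYP-D3(BJ)/def2-SVP in the gas phase, in electronic energy, between the separate, relaxed molecules of the two sides. The remaining single point carries a reaction energy of -72.3 kcal/mol at ωB97X-D/def2-TZVP//B3LYP-D3(BJ)/def2-SVP in the gas phase, in electronic energy, between the separate, relaxed molecules of the two sides.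

Back to the barrier, to write down the distance of each single point from the reference, in the same order. With B3LYP-D3(BJ)/def2-SVP as the reference, B3LYP-D3(BJ)/6-31G(d)//B3LYP-D3(BJ)/def2-SVP gives a barrier, counted from the separated molecules, that is 1.6 kcal/mol lower, in electronic energy in the gas phase. And for the remaining single point, with B3LYP-D3(BJ)/def2-SVP as the reference, ωB97X-D/def2-TZVP//B3LYP-D3(BJ)/def2-SVP gives a barrier, counted from the separated molecules, that is 7.9 kcal/mol higher, in electronic energy in the gas phase.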